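`[H]/[C-:9]=[N+:2](\N)C(=C)C.[CH4:5]`

What stands at the reacting atoms? Start with the carbon C9 in `[H]/[C-:9]=[N+:2](\N)C(=C)C`: it bears one hydrogen and a formal negative charge, and a double bond ties it to N2. N2 bears the formal positive charge, and beside C9 it holds two groups, an amino group and an isopropenyl group, whose carbon at N2 bears a methyl group and a double bond to a methylene end. The other molecule, `[CH4:5]`, is methane: C5 is its carbon, with three hydrogens that stay on it and a fourth, H5, that is the one to watch. You can write the whole step like this: `[H]/[C-:9]=[N+:2](\N)C(=C)C.[CH4:5]>>C=C(C)[N:2](N)[CH2:9][CH3:5]`. What is called its class here: steps of two public data sets, computed anew, whose bonds form, break and change in order between the same elements and in the same pattern as this one's.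

Which bonds change, then? You have four to keep in view. The C5-H5 bond breaks. C9 receives both of its partners: the C9-H5 bond forms and the C9-C5 bond forms, all in the same step. The C9-N2 bond drops to a single bond. The amino group and the isopropenyl group keep every bond they have as drawn. What becomes of the formal charges? Both are gone, and the product carries none. What is new in `C=C(C)[N:2](N)[CH2:9][CH3:5]`? N2 now bears an ethyl group, with C9 as its methylene carbon, the former H5 on C9, and C5 as its methyl end. And the saddle point? Three of the four named atoms form a ring there, and a bond that changes lies outside it.

Gas phase, electronic energies, barriers from the separated molecules; the geometries come from B3LYP-D3(BJ)/def2-SVP. At M06-2X/def2-TZVP this step's barrier is 27.2 kcal/mol, at ωB97M-V/def2-TZVP 28.2 kcal/mol: a move by +1.0 kcal/mol. Over 48 steps of the class, computed alike, that change has a median of +1.0 kcal/mol; its middle eight tenths run from +0.1 kcal/mol to +1.9 kcal/mol: this step lies inside that span. What to allow for on a next step of this class computed alike: 0.9 kcal/mol around the barrier at M06-2X/def2-TZVP with the class's median added, as in eight of ten or more of these steps. On this step itself 27.2 kcal/mol with the median added gives 28.2 kcal/mol, 0.0 kcal/mol from the 28.2 kcal/mol at ωB97M-V/def2-TZVP: within that allowance; without the median added the miss is 1.0 kcal/mol; this step is itself among the 48 steps counted.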